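Let us begin with the ring of the reacting atoms at the saddle point, four atoms in all, in the step `C[C:1](C)=[C:7](N)/[C:5](C)=[C:9](\C)O>>C[C:1]1(C)[C:7](N)=[C:5](C)[C:9]1(C)O`. Those four atoms are C1, C7, C5 and C9. We read the left side along its chain. C1 carries two methyl groups and is double-bonded to C7, which carries the amino group. C7 is singly bonded to C5, which carries a methyl group and is double-bonded to C9, and C9 carries a methyl group and the hydroxyl group.

Now the right side. C9-C1 forms, a new bond between the two ends of the chain. C7-C1 drops to a single bond, C9-C5 drops to a single bond, and C7-C5 rises to a double bond. So the open chain closes to a four-membered carbon ring.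

We hold the saddle point and the minima on both sides as optimised at B3LYP-D3(BJ)/def2-SVP, and every other level is a single point on those geometries. How high is the barrier? How far does the number differ from level to level?

The level is B3LYP-D3(BJ)/def2-SVP in the gas phase and the energies are given in electronic energy, unless something else is named; a barrier is counted from the minimum at the reactant end of the path. For this step the calculation arrives at a barrier in electronic energy above the minimum at the reactant end of the path at B3LYP-D3(BJ)/def2-SVP in the gas phase that comes to 34.5 kcal/mol. Beside it we write a reaction energy in electronic energy between the minima at the two ends of the path at B3LYP-D3(BJ)/def2-SVP in the gas phase that comes to 6.2 kcal/mol.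

Next on the board comes the energy with the dispersion term taken off. There we find a barrier in electronic energy above the minimum at the reactant end of the path at B3LYP/def2-SVP//B3LYP-D3(BJ)/def2-SVP in the gas phase that comes to 35.3 kcal/mol. We add a reaction energy in electronic energy between the minima at the two ends of the path at B3LYP/def2-SVP//B3LYP-D3(BJ)/def2-SVP in the gas phase that comes to 6.3 kcal/mol. What does the dispersion term do to the barrier? At B3LYP-D3(BJ)/def2-SVP, in electronic energy, the D3(BJ) dispersion term moves the barrier, counted from the minimum at the reactant end of the path, by 0.8 kcal/mol, which counts as about the same.

Two levels remain, and we take them one at a time. The next single point brings a barrier in electronic energy above the minimum at the reactant end of the path at M06-2X/def2-TZVP//B3LYP-D3(BJ)/def2-SVP in the gas phase that comes to 38.4 kcal/mol. With it comes a reaction energy in electronic energy between the minima at the two ends of the path at M06-2X/def2-TZVP//B3LYP-D3(BJ)/def2-SVP in the gas phase that comes to 5.2 kcal/mol. How far is that from the geometry's own level? In electronic energy in the gas phase, the change from B3LYP-D3(BJ)/def2-SVP to M06-2X/def2-TZVP//B3LYP-D3(BJ)/def2-SVP raises the barrier, counted from the minimum at the reactant end of the path, by 3.9 kcal/mol.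

The remaining single point brings a barrier in electronic energy above the minimum at the reactant end of the path at ωB97M-V/def2-TZVP//B3LYP-D3(BJ)/def2-SVP in the gas phase that comes to 36.9 kcal/mol. We set down a reaction energy in electronic energy between the minima at the two ends of the path at ωB97M-V/def2-TZVP//B3LYP-D3(BJ)/def2-SVP in the gas phase that comes to 3.0 kcal/mol. And the shift here? In electronic energy in the gas phase, the change from B3LYP-D3(BJ)/def2-SVP to ωB97M-V/def2-TZVP//B3LYP-D3(BJ)/def2-SVP raises the barrier, counted from the minimum at the reactant end of the path, by 2.4 kcal/mol.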